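`C[C@@H]1CC[C@@H]2[C@@H](C)C[C@@H](C(=O)/C=C\O)[C@]2(O)[C:3]1=[O:5].[RuH:6]<-1<-2<-3<-4<-56(<-[NH2:4]CC[N]6S(C)(=O)=O)<-[cH]6[cH]5[cH]1[cH]2[cH]4[cH]36`

Next to Ru6 sit the hydride H6 and the amine nitrogen N4, which carries H4. The partner offers the carbonyl C3-O5 of a fused bicyclic ketone, with a tertiary hydroxyl on one ring carbon adjacent to C3 and a methyl group on the other. Its ketone ring is fused to a second carbocycle, which carries another methyl group and an acyl side chain ending in an enol hydroxyl. The step, with the ketone and the metal complex drawn as separate species, reads as follows: `C[C@@H]1CC[C@@H]2[C@@H](C)C[C@@H](C(=O)/C=C\O)[C@]2(O)[C:3]1=[O:5].[RuH:6]<-1<-2<-3<-4<-56(<-[NH2:4]CC[N]6S(C)(=O)=O)<-[cH]6[cH]5[cH]1[cH]2[cH]4[cH]36>>C[C@@H]1CC[C@@H]2[C@@H](C)C[C@@H](C(=O)/C=C\O)[C@]2(O)[C@@H:3]1[OH:5].[Ru:6]<-1<-2<-3<-4<-56([NH:4]CC[N]6S(=O)(C)=O)<-[cH]6[cH]1[cH]5[cH]2[cH]4[cH]36`. An arrow in the drawing shows a ligand atom that lends electrons to the metal, and neighbouring carbons with arrows are held side-on as one unit. What happens here is the reduction of a carbonyl group by a ruthenium hydride and the amine bound beside it. At the start Ru6 holds benzene and a mesylated ethylenediamine. A neural network potential named OrbMol v2 provided coordinates and energies. As drawn, C3-H6 and O5-H4 form while Ru6-H6 and N4-H4 break. Just this one step of the cycle was calculated. The two drawn molecules make up a single complex at the start and at the end.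

The forecaster saw the drawing, the kind of step, the method and a note on the starting form, but no number. The forecaster read the step as concerted and outer-sphere, with H6 passing as a hydride from Ru6 to C3 while H4 passed as a proton from N4 to O5, and with the ketone staying off the metal throughout. It reasoned that the strongly withdrawing mesyl group made the hydride somewhat less eager but left the proton on N4 more acidic, which helped the hydrogen bond to O5 and the proton-transfer half. It judged the carbonyl activated by the neighbouring tertiary hydroxyl, and it weighed against that the crowding at C3, a ring carbon flanked by a quaternary centre and a methyl-bearing carbon. It took the start for a pre-organised hydrogen-bonded complex and expected a modest barrier counted from there. It expected hydride transfer to lead, with the proton lagging or following almost at once, and it therefore pictured C3-H6 still long and Ru6-H6 only moderately stretched. For the energy, it set the lost carbonyl pi bond and the cost of leaving an unsaturated metal amide against the gained carbon-hydrogen and oxygen-hydrogen bonds, and, with that amide stabilised by nitrogen donation and by benzene and the alcohol still attached to it, it expected a mildly downhill step.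

OrbMol v2 imitates ωB97M-V/def2-TZVPD, and a small network trained at that level on like steps corrected the electronic energies. The electronic energies include no zero-point energy, and a hydrogen moves in this step. Counting starts at the first minimum, in gas-phase electronic energy. The path passes through a saddle point 15.8 kcal/mol above the start. The barrier is counted from one conformer and arrangement of the partners, and a lower one may exist. The second minimum sits 6.1 kcal/mol above the first, which leaves an activation barrier of 9.7 kcal/mol for the way back. On the barrier the forecaster gave 11.0 kcal/mol, which is 4.8 kcal/mol too low. For the end minus the start the forecast was -4.0 kcal/mol, 10.1 kcal/mol too low.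

The geometry of the saddle point comes next, beginning with the two travelling hydrogens. At the saddle point the hydride lies nearer to carbon than to the metal but still bridges both, and the proton is on the move. C3-H6 is 1.21 Å at the top, and Ru6-H6 is 1.88 Å at the top. At the top O5-H4 is 1.29 Å, and at the top N4-H4 stands at 1.21 Å. The atoms around them complete the picture. O5-C3 is 1.33 Å at the top, and Ru6-N4 reads 2.09 Å at the top. The angle Ru6-H6-C3 measures 149° at the top, and at the top the angle N4-H4-O5 comes to 166°. The guess for C3-H6 at the saddle point, 1.55 Å, was 0.34 Å too long. On Ru6-H6 at the transition state the forecaster offered 1.73 Å, which is 0.15 Å too short. Two further remarks complete the account. No bond lengths are given for the start and the end, as too few were checked. A stop on the way, at an ion pair in which only the hydride has moved, is not ruled out by this method, and it would mean a second saddle point.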